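Question: how does the ethynyl group of `C#C[N+]([O-])=C(C)C` move from nitrogen to oxygen to give `C#CON=C(C)C`, and what does the move cost?

Start with the structures as drawn, using the labelled forms `C#[C:2][N+:9]([O-:4])=[C:8](C)C` and `C#[C:2][O:4][N:9]=[C:8](C)C`. In the reactant N9 carries a formal positive charge and three neighbours. These are O4, which bears the formal negative charge, C8, to which N9 is doubly bonded, and C2, the inner carbon of the ethynyl group. C8 holds two methyl groups. C2 is triply bonded to the terminal carbon, which carries the only hydrogen of that group. In the product both formal charges are gone. C2 now sits on O4, O4 remains bonded to N9, and N9 keeps its double bond to C8 with the two methyl groups in place.

The bookkeeping is short. O4-C2 forms. N9-C2 breaks. The nitrogen-oxygen bond is drawn single on both sides, and the triple bond of the ethynyl group is untouched. O4 and N9 are direct neighbours, so C2 migrates from one atom to the adjacent one.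

Three questions are open. How many stages does the path have? Where on it does the transition state lie? How high is the barrier?

Two conventions are needed for the numbers. On energies, unless something else is named, an energy here is an electronic energy at B3LYP-D3(BJ)/def2-SVP in the gas phase, and a barrier is counted from the minimum at the reactant end of the path. On bonding, the bond orders are of Wiberg's kind, in the IAO basis and the charges are IAO charges.

As for the shape of the path, the path has a single stage.

Now follow C2 from the reactant end. The things to look at are its distance to O4, its distance to N9, and the energy of the molecule. In the calculation, 24% into the stretch of the path in which the bonds change, the electronic energy at B3LYP-D3(BJ)/def2-SVP in the gas phase stands at 44.1 kcal/mol above the minimum at the reactant end of the path; O4-C2 is 1.62 Å long (bond order 0.48), N9-C2 is 1.39 Å long (0.97).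

Where is the top of the path? According to the computed profile, the transition state lies at 47% of the stretch of the path in which the bonds change. As a description of that structure, judged by how far the bond changes have come, the transition state is central.

How far along does each bond reach the midpoint of its change? For the new bond, O4-C2 is half changed at 34% of the stretch of the path in which the bonds change. For the old one, N9-C2 is half changed at 56% of that stretch.

How high is the top? The path's own level yields a 49.4 kcal/mol barrier in electronic energy above the minimum at the reactant end of the path at B3LYP-D3(BJ)/def2-SVP in the gas phase. A single-point energy on the same geometries returns a 47.0 kcal/mol barrier in electronic energy above the minimum at the reactant end of the path at ωB97M-V/def2-TZVP//B3LYP-D3(BJ)/def2-SVP in the gas phase.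

What remains is the product end of the stretch. There the point of interest is what is left between N9 and C2, and what O4 and C2 have become. The optimised path shows that 99% into the stretch of the path in which the bonds change, the electronic energy at B3LYP-D3(BJ)/def2-SVP in the gas phase stands at 18.2 kcal/mol above the minimum at the reactant end of the path; O4-C2 is 1.33 Å long (bond order 1.08), N9-C2 is 1.94 Å long (0.05).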